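`CC(=O)c1ccc(-[c:4]2[n:8][n:5][n:7](C)[n:3]2)o1`

Student: How does this tetrazole lose its dinitrogen, and how high is the climb?

Tutor: Look first at the groups on the ring as drawn: a methyl group sits on the ring nitrogen N7, and a furan ring sits on the ring carbon C4, with an acetyl group on the other carbon next to the furan oxygen. N3, N5 and N8 carry no group at all. The step is `CC(=O)c1ccc(-[c:4]2[n:8][n:5][n:7](C)[n:3]2)o1>>CC(=O)c1ccc([C:4]#[N+:3][N-:7]C)o1.[N:8]#[N:5]`. The step drawn here, read from left to right, is a loss of dinitrogen from a 2,5-disubstituted tetrazole to a nitrile imine.

Two bonds break, C4-N8 and N7-N5. N8 and N5 leave as dinitrogen. C4, N3 and N7 remain in the other fragment, where C4-N3 is drawn as a triple bond, N3 carries the positive charge and N7 the negative one.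

Now reason from the structures as a forecaster did. The forecaster reasoned that the stabilization of the ring would have to be paid for in the barrier, and it expected conjugation with the furan and its acetyl group to pay back part of that. The forecaster judged a nitrogen-nitrogen single bond to be weaker than the carbon-nitrogen bond, so it expected N7-N5 to lengthen first and C4-N8 to follow. The forecaster argued that the dipole would gain its stabilization only once the ring had opened substantially, so it expected a central transition state. It pictured one concerted motion with no intermediate plateau.

Now to the calculation. For its numbers, unless the sentence names something else, read every energy as electronic energy at B3LYP-D3(BJ)/def2-SVP in the gas phase and every barrier as measured from the minimum at the reactant end of the path. For the bonds, by bond order is meant the Wiberg bond order in the IAO basis.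

Look at C4-N8 and N7-N5 on the path. Once 23% of the stretch of the path in which the bonds change lies behind, the electronic energy at B3LYP-D3(BJ)/def2-SVP in the gas phase has come to 28.2 kcal/mol above the minimum at the reactant end of the path; C4-N8 measures 1.41 Å (bond order 1.13), N7-N5 measures 1.79 Å (0.78).

Where does the transition state lie? 56% of the stretch of the path in which the bonds change lies before the transition state. On its position, the blind forecast that the transition state would be central does not hold: judged by how far the bond changes have come at the transition state, 68% on average (under 40% early, over 60% late), the transition state is late; the per cent of the stretch says where it lies on the way, which is another measure.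

How high is that transition state? The calculation finds a barrier that comes to 52.3 kcal/mol in electronic energy above the minimum at the reactant end of the path at ωB97M-V/def2-TZVP//B3LYP-D3(BJ)/def2-SVP in the gas phase. The path itself carries a barrier that comes to 44.0 kcal/mol in electronic energy above the minimum at the reactant end of the path at B3LYP-D3(BJ)/def2-SVP in the gas phase. The blind forecast of 38.0 kcal/mol for the barrier in electronic energy above the minimum at the reactant end of the path at B3LYP-D3(BJ)/def2-SVP in the gas phase came out 6.0 kcal/mol too low.

And what of the sequence of the two breaking bonds? N7-N5 is half changed at 32% of the stretch of the path in which the bonds change; C4-N8 is half changed at 49% of that stretch. The blind forecast that N7-N5 would change before C4-N8 along the path has the numbers leaning its way: they put N7-N5 ahead, though not by enough on every measure for a firm call.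

Turning to the shape of the energy profile, the forecast that the path would run in one stage holds: the path runs in one stage.

Further on, look again at C4-N8 and N7-N5. Once 99% of the stretch of the path in which the bonds change lies behind, the electronic energy at B3LYP-D3(BJ)/def2-SVP in the gas phase has come to 30.9 kcal/mol above the minimum at the reactant end of the path; C4-N8 measures 2.40 Å (bond order 0.08), N7-N5 measures 2.55 Å (0.07). At 99% of that stretch the path is not yet at its end: the energy there lies 8.5 kcal/mol above the minimum at the product end of the path. The step as a whole comes out with a reaction energy of 22.4 kcal/mol in electronic energy between the minima at the two ends of the path at B3LYP-D3(BJ)/def2-SVP in the gas phase.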